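Student: How high is the barrier for this ring to lose carbon dioxide, and is that one number or several?

Tutor: Let us begin with the drawing: `CC(C)Cc1ccc[c:1](-[c:6]2[n:5][o:8][c:7](=O)[o:3]2)c1>>CC(C)Cc1ccc[c:1]([N:5]=[C:6]=[O:3])c1.O=[C:7]=[O:8]`. On the left, C6 carries the aryl ring through C1, and that ring bears an isobutyl group in the meta position. The heterocycle is a five-membered ring. Going round it, C6 is joined to N5, N5 to O8, O8 to C7, C7 to O3, and O3 back to C6. C7 also carries a carbonyl oxygen. On the right, N5 stands on C1, C6 sits between N5 and O3, and C7 has left with O8 as carbon dioxide. So C1-N5 forms, while C1-C6, N5-O8 and C7-O3 break. C6-O3 rises to a double bond, and so does O8-C7.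

The step drawn here, read from left to right, is a loss of carbon dioxide from a dioxazolone to an isocyanate (the Lossen type).

From the structures alone, what would one guess? The forecaster reasoned that the nitrogen-oxygen bond was weak but had to be substantially broken before the aryl shift and the loss of carbon dioxide could pay for it. It thought a reorganisation of this kind should sit above a simple bond rotation but below homolysis. For the overall energy, the forecaster reasoned that the step traded one weak nitrogen-oxygen bond and one carbon-oxygen bond for two strong cumulated double bonds. It expected the step to run strongly downhill.

Now for a number: what follows is electronic energy at ωB97M-V/def2-TZVP on geometries from B3LYP-D3(BJ)/def2-SVP in the gas phase wherever nothing else is named, with each barrier counted from the reactant at its lowest located minimum. On that footing the calculation gives a barrier of 45.0 kcal/mol in electronic energy above the reactant at its lowest located minimum at ωB97M-V/def2-TZVP//B3LYP-D3(BJ)/def2-SVP in the gas phase.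

The blind forecast of 34.0 kcal/mol for the barrier in electronic energy above the reactant at its lowest located minimum at ωB97M-V/def2-TZVP//B3LYP-D3(BJ)/def2-SVP in the gas phase came out 11.0 kcal/mol too low.

That answers the first half of your question. For the second half, hold the geometries fixed and vary only the level of theory. The barrier in electronic energy above the reactant at its lowest located minimum in the gas phase, always with the saddle point and the minima on both sides as optimised at B3LYP-D3(BJ)/def2-SVP, comes to 42.1 kcal/mol at B3LYP-D3(BJ)/def2-SVP, 47.1 kcal/mol at M06-2X/6-311+G(d,p), 43.2 kcal/mol at ωB97X-D/6-311+G(d,p), 45.9 kcal/mol at ωB97X-D/def2-TZVP and 45.0 kcal/mol at ωB97M-V/def2-TZVP.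

Take each against the level that produced the geometries. In electronic energy in the gas phase, the change from B3LYP-D3(BJ)/def2-SVP to M06-2X/6-311+G(d,p)//B3LYP-D3(BJ)/def2-SVP raises the barrier, counted from the reactant at its lowest located minimum, by 5.0 kcal/mol. Likewise, in electronic energy in the gas phase, the change from B3LYP-D3(BJ)/def2-SVP to ωB97X-D/6-311+G(d,p)//B3LYP-D3(BJ)/def2-SVP raises the barrier, counted from the reactant at its lowest located minimum, by 1.1 kcal/mol. Again for the same saddle point, in electronic energy in the gas phase, the change from B3LYP-D3(BJ)/def2-SVP to ωB97X-D/def2-TZVP//B3LYP-D3(BJ)/def2-SVP raises the barrier, counted from the reactant at its lowest located minimum, by 3.8 kcal/mol.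

Now to where the step leads. The path ends with a reaction energy of -40.8 kcal/mol in electronic energy between the minima at the two ends of the path at ωB97M-V/def2-TZVP//B3LYP-D3(BJ)/def2-SVP in the gas phase. The geometry's own level gives a reaction energy of -45.6 kcal/mol in electronic energy between the minima at the two ends of the path at B3LYP-D3(BJ)/def2-SVP in the gas phase. The separated products show a reaction energy of -37.6 kcal/mol in electronic energy between the separate, relaxed molecules of the two sides at ωB97M-V/def2-TZVP//B3LYP-D3(BJ)/def2-SVP in the gas phase.

The blind forecast of -46.0 kcal/mol for the reaction energy in electronic energy between the separate, relaxed molecules of the two sides at ωB97M-V/def2-TZVP//B3LYP-D3(BJ)/def2-SVP in the gas phase came out 8.4 kcal/mol too low.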